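What happens to the bonds in the step `CC(=O)[C:5]#[N+:7][O-:2].CS[C:6]#[C:9]C>>CS[c:6]1[o:2][n:7][c:5](C(C)=O)[c:9]1C`, and what barrier does the calculation give for it?

As drawn, from left to right, this step is a 1,3-dipolar cycloaddition of a nitrile oxide to an alkyne.

Two bonds have to be made, C5-C9 and O2-C6, and no bond of the reactants is broken outright. In a Kekulé drawing of the product, C5-N7 drops from a triple to a double bond and C9-C6 drops from a triple to a double bond, while N7-O2 is drawn single on both sides.

The molecule `CC(=O)[C:5]#[N+:7][O-:2]` is the nitrile oxide. Its C5 is triply bonded to N7, N7 carries the formal positive charge, and O2, singly bonded to N7, carries the formal negative charge. C5 also bears an acetyl group, attached through its carbonyl carbon. The molecule `C[C:9]#[C:6]SC` is the alkyne, with its triple bond between C6 and C9. The two ends of that triple bond differ: C6 bears a methylthio group, attached through sulfur, and C9 bears a methyl group.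

The labels fix which end meets which: O2 joins the sulfur-bearing C6, and C5 joins the methyl-bearing C9. Two molecules thus give one. At the saddle point, the reacting atoms C5, N7, O2, C6 and C9 form a ring of five atoms.

The product `CS[c:6]1[o:2][n:7][c:5](C(C)=O)[c:9]1C` is an isoxazole, with a new five-membered ring closed by C5-C9 and O2-C6. In it C6 bears the methylthio group, C5 the acetyl group and C9 the methyl group, and the formal charges on N7 and O2 are gone.

Geometries from B3LYP-D3(BJ)/def2-SVP; on them electronic energies in the gas phase, barriers from the separated molecules.

This step's barrier is 4.6 kcal/mol at B3LYP-D3(BJ)/def2-SVP and 12.5 kcal/mol at ωB97M-V/def2-TZVP: it moves by +7.9 kcal/mol.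

For that change the class's median is +4.4 kcal/mol over 107 steps computed alike; eight of ten lie between +3.4 kcal/mol and +6.1 kcal/mol; this step lies over the upper end of that span.

What to allow for on a next step of this class computed alike: 1.7 kcal/mol around the barrier at B3LYP-D3(BJ)/def2-SVP with the class's median added, as in eight of ten or more of these steps.

On this step itself 4.6 kcal/mol with the median added gives 9.0 kcal/mol, 3.5 kcal/mol from the 12.5 kcal/mol at ωB97M-V/def2-TZVP: outside that allowance.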